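`C=[C:7]([NH-:8])[NH2+:6][C:1](=C)C`

Question: for the shift of the isopropenyl carbon C1 from N6 to N8 in `C=[C:1](C)[NH2+:6][C:7](=C)[NH-:8]`, how high is the barrier, and what does each further level of theory make of the same saddle point?

The bonds change within a ring of four atoms at the saddle point: C1, N6, C7 and N8. The labelled reaction is `C=[C:7]([NH-:8])[NH2+:6][C:1](=C)C>>C=[C:7]([NH:8][C:1](=C)C)[NH2:6]`. In the reactant `C=[C:7]([NH-:8])[NH2+:6][C:1](=C)C`, N6 carries two hydrogens and a formal positive charge, and it is bonded to both C1 and C7. N8 carries one hydrogen and a formal negative charge, and it is bonded to C7 alone. C7 is therefore the one atom that links the two nitrogens, and C1 has to travel from one nitrogen to the other across it. The bond N8-C1 forms and the bond C1-N6 breaks in the same step. In the product `C=[C:7]([NH:8][C:1](=C)C)[NH2:6]` both formal charges are gone: N6 is a neutral amino group on C7, and N8 now bridges C7 and C1. The methylene group on C7 and the methyl and methylene groups on C1 are drawn the same on both sides of the arrow.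

Two things are open. How high is the saddle point above the reactant? How much energy does the removal of the two formal charges set free?

A convention comes before any energy: unless something else is named, an energy here is an electronic energy at B3LYP-D3(BJ)/def2-SVP in the gas phase, and a barrier is counted from the minimum at the reactant end of the path. This is also the level at which the saddle point and both minima were optimised; each other level is a single point on those structures. For the climb, the calculation finds a barrier of 29.1 kcal/mol in electronic energy above the minimum at the reactant end of the path at B3LYP-D3(BJ)/def2-SVP in the gas phase. Across the whole step there is a reaction energy of -44.8 kcal/mol in electronic energy between the minima at the two ends of the path at B3LYP-D3(BJ)/def2-SVP in the gas phase.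

Now the other levels, one after another. With the dispersion term left out, the result is a barrier of 28.4 kcal/mol in electronic energy above the minimum at the reactant end of the path at B3LYP/def2-SVP//B3LYP-D3(BJ)/def2-SVP in the gas phase, and going from B3LYP-D3(BJ)/def2-SVP to B3LYP/def2-SVP//B3LYP-D3(BJ)/def2-SVP, in electronic energy in the gas phase, moves the barrier, counted from the minimum at the reactant end of the path, by 0.7 kcal/mol, which counts as about the same. The same level yields a reaction energy of -45.8 kcal/mol in electronic energy between the minima at the two ends of the path at B3LYP/def2-SVP//B3LYP-D3(BJ)/def2-SVP in the gas phase.

What does the next level give? The single points return a barrier of 32.2 kcal/mol in electronic energy above the minimum at the reactant end of the path at M06-2X/def2-TZVP//B3LYP-D3(BJ)/def2-SVP in the gas phase. Against the geometry's own level, going from B3LYP-D3(BJ)/def2-SVP to M06-2X/def2-TZVP//B3LYP-D3(BJ)/def2-SVP, in electronic energy in the gas phase, raises the barrier, counted from the minimum at the reactant end of the path, by 3.1 kcal/mol. For the whole step they return a reaction energy of -41.2 kcal/mol in electronic energy between the minima at the two ends of the path at M06-2X/def2-TZVP//B3LYP-D3(BJ)/def2-SVP in the gas phase.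

One level remains. It has a barrier of 30.4 kcal/mol in electronic energy above the minimum at the reactant end of the path at ωB97M-V/def2-TZVP//B3LYP-D3(BJ)/def2-SVP in the gas phase, along with a reaction energy of -41.4 kcal/mol in electronic energy between the minima at the two ends of the path at ωB97M-V/def2-TZVP//B3LYP-D3(BJ)/def2-SVP in the gas phase. As for the difference, going from B3LYP-D3(BJ)/def2-SVP to ωB97M-V/def2-TZVP//B3LYP-D3(BJ)/def2-SVP, in electronic energy in the gas phase, raises the barrier, counted from the minimum at the reactant end of the path, by 1.3 kcal/mol.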